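Question: which bonds are new and which change between the two sides of this step, and what sits at the reacting carbons?

Answer: one molecule, `CC[CH:8]=[C:7]=O`, has an ethyl group and one hydrogen on C8, and C8 is double-bonded to C7, the carbon that carries the oxygen. The other molecule, `CC[C:6](C)=[C:4]=O`, has an ethyl group and a methyl group on C6, and C6 is double-bonded to C4, again the carbon that carries the oxygen. The product side is a single molecule, `CC[C@@H:8]1[C:7](=O)[C@:6](C)(CC)[C:4]1=O`. The step drawn here, read from left to right, is a [2+2] cycloaddition of two ketenes to a cyclobutane-1,3-dione.

The product ring has four members, and each reactant brings two neighbouring carbons into it. C8-C4 forms between the carbon with the ethyl group and hydrogen in one molecule and the oxygen-bearing carbon of the other. C7-C6 forms between the oxygen-bearing carbon of the molecule that holds C8 and the carbon with the methyl and ethyl groups. C8-C7 drops to a single bond. C6-C4 drops to a single bond as well. The hydrogen on C8 is the one hydrogen attached to the ring, and C6 carries two alkyl groups and no hydrogen. C8 and C6 are both drawn as stereocentres in the product, and neither reactant has a stereocentre as drawn.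

For both reaction energies the reactant side's energy is taken off the product side's: a difference between the separate, relaxed molecules of the two sides; the class is one in which two molecules become one; the level is B3LYP-D3(BJ)/def2-SVP in the gas phase, for geometries and harmonic frequencies too. The correction of this step is +3.5 kcal/mol: its reaction energy is -32.8 kcal/mol in electronic energy and -29.3 kcal/mol with zero-point energy. Every vibration keeps some energy even at absolute zero, its zero-point energy; one molecule made from two has more vibrations than the two had together. Whatever the class, over 22,029 computed steps in which two molecules become one, the largest with 28 non-hydrogen atoms, the median correction is +4.5 kcal/mol, four in five from +3.4 kcal/mol to +5.6 kcal/mol; a step of an unknown class can go by this: add 4.5 kcal/mol to its electronic reaction energy, give or take 1.1 kcal/mol. That margin comes from the classes counted, most of them cycloadditions, and holds less often outside them. Set apart as this class, 52 counted steps show a median correction of +3.4 kcal/mol, with +3.2 kcal/mol to +3.7 kcal/mol for four in five; this step lies inside that range. For a further step of the class: add 3.4 kcal/mol to its electronic reaction energy to obtain the one with zero-point energy; margin 0.3 kcal/mol, that range's farthest reach from its median; the two margins come from how far the corrections scatter; the error of the level itself is in neither. On this step, by the count of molecules alone, -32.8 kcal/mol plus 4.5 kcal/mol gives -28.3 kcal/mol, 1.0 kcal/mol from the computed -29.3 kcal/mol: inside the count's margin of 1.1 kcal/mol. By the class's median, -32.8 kcal/mol plus 3.4 kcal/mol, the estimate for this step is -29.4 kcal/mol: a gap of 0.1 kcal/mol to the computed -29.3 kcal/mol, inside the class's margin of 0.3 kcal/mol; the nearer estimate is the class's.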